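`CC(=O)[CH:4]=[N+:5]=[N-:7].CN(C)C(=O)[C:3]#[CH:6]`

Five atoms make up the ring in which the bonds change: C4, N5 and N7 from the diazo compound, C3 and C6 from the alkyne. For now, take only what the drawing shows. The reaction as drawn is `CC(=O)[CH:4]=[N+:5]=[N-:7].CN(C)C(=O)[C:3]#[CH:6]>>CC(=O)[C@H:4]1[N:5]=[N:7][C:3](C(=O)N(C)C)=[CH:6]1`.

As drawn, from left to right, this step is a 1,3-dipolar cycloaddition of a diazo compound to an alkyne.

Read the atoms off one at a time. C4 carries a hydrogen and the acetyl group, and it is double-bonded to N5, which bears the formal positive charge. N7 is the terminal nitrogen and bears the formal negative charge. C3 carries the dimethylamide group, C6 carries a hydrogen, and a triple bond joins the two. On the left side of the arrow, C4 and C6 share no bond, and neither do N7 and C3. In the ring as drawn on the right, C4 is joined to N5 and C6, N7 to N5 and C3, and a double bond joins C3 to C6. Two bonds form: C4-C6 and N7-C3. C4-N5 drops to a single bond. The drawing gives connections; distances, heights and sequence have to come from a calculation.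

Unless something else is named, barriers are counted from the complex of the two partners and given in electronic energy, in the gas phase, at B3LYP-D3(BJ)/def2-SVP. The bond orders are of Wiberg's kind, in the IAO basis.

So how far apart do C4 and C6 stand, and N7 and C3? 2% of the way along the stretch of the path in which the bonds change, the electronic energy at B3LYP-D3(BJ)/def2-SVP in the gas phase lies 11.1 kcal/mol above the complex of the two partners; C4-C6 measures 2.52 Å (bond order 0.07), N7-C3 measures 2.65 Å (0.04).

And the pass between the two ends: how high is it? The calculation finds a barrier that comes to 20.1 kcal/mol above the complex of the two partners, in electronic energy at B3LYP-D3(BJ)/def2-SVP in the gas phase. Beside it stands a barrier that comes to 21.8 kcal/mol above the complex of the two partners, in electronic energy at ωB97M-V/def2-TZVP//B3LYP-D3(BJ)/def2-SVP in the gas phase.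

Where on the stretch does the transition state stand? The transition state comes at 32% of the stretch of the path in which the bonds change. And the two forming bonds themselves, how far have they come at that saddle point? At the transition state the two forming bonds stand, on average, at 29% of their change in bond order; under 40% counts as early and over 60% as late, so it is early; the per cent of the stretch measures something else, the place on the way.

Check the same two bonds again: what do C4-C6 and N7-C3 measure at the middle of the stretch? 50% of the way along the stretch of the path in which the bonds change, the electronic energy at B3LYP-D3(BJ)/def2-SVP in the gas phase lies 13.4 kcal/mol above the complex of the two partners; C4-C6 measures 1.86 Å (bond order 0.67), N7-C3 measures 2.20 Å (0.46). From the point at 50% of that stretch the energy has 51.0 kcal/mol yet to fall to the minimum at the product end of the path. The calculation gives a reaction energy of -37.6 kcal/mol between the minima at the two ends of the path, in electronic energy at B3LYP-D3(BJ)/def2-SVP in the gas phase.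

Do C4-C6 and N7-C3 change together, or one after the other? Along the path N7-C3 lags behind C4-C6. Where does each bond reach the middle of its change? C4-C6 is half changed at 41% of the stretch of the path in which the bonds change, and N7-C3 is half changed at 59% of that stretch. Along the path the bonds change in one stage.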